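`CCC[C:4](=[CH2:8])[CH2:7][B-:1](F)(F)[N+:2](C)=[CH2:3]>>CCC[C:4]([CH2:8][CH2:3][N:2](C)[B:1](F)F)=[CH2:7]`

`C[N+:2]([B-:1](F)(F)[CH2:7][C:4](c1cccc(C#N)c1)=[CH2:8])=[CH2:3]>>C[N:2]([B:1](F)F)[CH2:3][CH2:8][C:4](c1cccc(C#N)c1)=[CH2:7]`

The two reactions drawn here belong to one class: read from left to right, each is a transfer of the allyl group from boron to the imine carbon within the adduct of an allylborane with an imine, over a ring of six, giving an aminoborane.

The reacting core is the same in the propyl member and the 3-cyanophenyl member. Each starting molecule is a neutral adduct: an allyl group on boron, with boron held on the nitrogen of an imine. B1 carries two fluorines, C7 and N2, and is drawn with the formal minus charge. N2 carries a methyl group and the plus charge, and it is double-bonded to C3, a methylene end. From B1 the chain runs through C7 to C4, and C4 is double-bonded to C8, the other methylene end. One bond forms and one breaks: C8-C3 forms and C7-B1 breaks. C4-C7 rises to a double bond, C8-C4 drops to a single bond, and N2-C3 drops to a single bond. B1 stays on N2.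

The one group that changes sits on C4, the middle carbon of the allyl unit. C4 gains no bond to a new atom and loses none, and it stands right next to C8, which takes the new bond, and next to C7, which gives up boron. In the propyl member that group is a straight chain of three carbons. In the 3-cyanophenyl member it is a benzene ring joined to C4, with a cyano group at the meta position. Each product is an open-chain aminoborane. N2 keeps its methyl group and B1 with its two fluorines, and it now also holds C3, which leads through C8 to C4. C7 is the methylene end of a terminal alkene, with the propyl or 3-cyanophenyl group still on C4.

The level B3LYP-D3(BJ)/def2-SVP and the gas phase apply to every barrier here; each structure is optimised at B3LYP-D3(BJ)/def2-SVP, and the harmonic frequencies are computed on it at the same level; either member's barrier starts from the reactant at its lowest located minimum; gaps of 1.0 kcal/mol or less are left uncalled; 298.15 K and 1 atm, ideal gas, are the conditions of the free energies.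

The propyl member comes to a barrier of 3.7 kcal/mol in electronic energy, the 3-cyanophenyl member to one of 4.7 kcal/mol; with 1.0 kcal/mol between the two, the barriers are too close to call.

The barriers in free energy are 4.9 kcal/mol for the propyl member and 6.4 kcal/mol for the 3-cyanophenyl member, a gap of 1.5 kcal/mol with the propyl member as the lower.

With the change of the kind of energy the propyl member's barrier moves by +1.2 kcal/mol and the 3-cyanophenyl member's by +1.7 kcal/mol; the 3-cyanophenyl member's barrier less the propyl member's makes a gap of +1.0 kcal/mol before the change and of +1.5 kcal/mol after, a move of 0.5 kcal/mol.

Taking the counted pairs of the class together, 182 pairs of 134 reactions, the same change of the kind of energy moves a barrier by 1.6 kcal/mol in the median and a pair's gap by 0.3 kcal/mol, sizes without sign; eight of ten gaps move by 0.6 kcal/mol or less; of the 117 pairs whose gap is called in electronic energy, the order in free energy is the same in 106, the reverse in none and too close to call in 11; this pair is among those counted.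

When a further pair of the class is taken up, the gap in free energy is usually found within 0.6 kcal/mol of the gap in electronic energy; a barrier by itself moves by 1.6 kcal/mol in the median, at least twice as far as a gap (0.3 kcal/mol); these numbers leave aside how near the harmonic treatment comes to the truth.

Worked on this pair: a move of 0.5 kcal/mol, within the allowance of 0.6 kcal/mol; and an order that cannot be called in electronic energy is called in free energy: the lower barrier is the propyl member's.

How often such an estimate holds was counted on some computed cases of the class; for further cases it may hold less often.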